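Look at the two ends of the chain in the drawing: `O=[N+]([O-])c1cccc(/[CH:10]=[CH:1]/[CH:5]=[CH:9]\[CH:8]=[CH:4]/[CH:3]=[CH2:2])c1>>O=[N+]([O-])c1cccc([C@H:10]2[CH2:2]\[CH:3]=[CH:4]/[CH:8]=[CH:9]\[CH:5]=[CH:1]/2)c1`. C10 carries a benzene ring, and that ring has a nitro group meta to the chain. C2 is a bare methylene end. Between them run C1, C5, C9, C8, C4 and C3, each with one hydrogen and no other group.

What has to happen? C2 and C10 have to meet: C2-C10 forms, and it is the one new bond in the drawing. Nothing breaks outright. The double bonds shift along the chain instead: C3-C4, C8-C9 and C5-C1 each rise to a double bond, while C2-C3, C4-C8, C9-C5 and C1-C10 each drop to a single bond. The product as drawn holds an eight-membered carbon ring with three double bonds.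

As drawn, from left to right, this step is an 8 pi electrocyclic ring closure of an octatetraene. The barrier is counted from the lowest conformer of the tetraene; the reactant end of the computed path is a coiled form of the chain that lies above that conformer, so a height counted from that end is smaller and is not the barrier of the reaction.

That leaves you with some open questions. How far apart are the two ends at the saddle point, and how much of the new bond exists there? What has the chain done by then? How high is the climb?

The charges are IAO charges and the bond orders are of Wiberg's kind, in the IAO basis, at B3LYP-D3(BJ)/def2-SVP. Take the new bond. The saddle point shows a C2-C10 distance of 2.27 Å at the transition state, and the finished ring has a C2-C10 distance of 1.54 Å at the product end of the path. At the saddle point you also find a bond order of 0.33 for C2-C10 at the transition state. C2-C10 has made 30% of its change in bond order. The saddle point is early.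

Now the chain. What do the drawn single bonds look like at this point? The optimised structure has a bond order of 1.38 for C3-C4 at the transition state, a bond order of 1.39 for C8-C9 and a bond order of 1.41 for C5-C1. And the drawn double bonds at the two ends of the chain? There you read a bond order of 1.50 for C2-C3 and a bond order of 1.41 for C1-C10.

What charge does each end of the new bond hold along the way? C2 has a charge of -0.26 e on C2 at the reactant end of the path and a charge of -0.24 e on C2 at the transition state. C10, with its ring, has a charge of -0.11 e on C10 at the reactant end of the path and a charge of -0.11 e on C10 at the transition state.

So how high is the climb? What follows is free energy (harmonic, 1 M) at ωB97M-V/def2-TZVP on geometries from B3LYP-D3(BJ)/def2-SVP in the gas phase, with each barrier counted from the reactant at its lowest located minimum, wherever nothing else is named. Computed, the step has a barrier of 18.8 kcal/mol above the reactant at its lowest located minimum, in free energy (harmonic, 1 M) at ωB97M-V/def2-TZVP//B3LYP-D3(BJ)/def2-SVP in the gas phase.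

And where does it end? The step closes with a reaction energy that comes to -6.7 kcal/mol between the reactant and the product, each at its lowest located minimum, in free energy (harmonic, 1 M) at ωB97M-V/def2-TZVP//B3LYP-D3(BJ)/def2-SVP in the gas phase.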